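Bonds to make and break, reading `CC(=O)OC[SiH2:3][C:5](C)=[O:6]>>CC(=O)OC[SiH2:3][O:6][C:5]C`: Si3-O6 forms and Si3-C5 breaks, and C5-O6 drops to a single bond. The reactant is a neutral open chain with two carbonyl groups and no ring. Silicon Si3 carries two hydrogens, the carbonyl carbon C5 and a methylene carbon. That methylene carbon is joined to the single-bonded oxygen of an acetate ester. C5 carries a methyl group and is double-bonded to O6, making an acetyl group on silicon. O6 has no bond to silicon in the reactant and sits two bonds from Si3, through C5. The product is also a neutral open chain. What is new in it sits at C5 and O6: C5 is a carbene carbon as drawn, with two neighbours, O6 and the methyl group, and no hydrogen, and O6 now links C5 to Si3.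

For this reaction's class there is a card (the numbers of one class's reactions, counted together), made from 48 reactions that we computed ourselves; as drawn, each is a 1,2-shift of silicon from carbon to oxygen in an acylsilane; these reactions all start from an acylsilane with three hydrogens or three methyl groups on silicon, or an acetylsilane with two hydrogens and a carbon group on silicon. At ωB97M-V/def2-TZVP//B3LYP-D3(BJ)/def2-SVP in the gas phase, all energies are electronic; a barrier counts from the minimum at the reactant end of the path. The card's median barrier is 29.3 kcal/mol, and eight of ten of its barriers lie between 27.7 kcal/mol and 30.5 kcal/mol. As an estimate for a member left out, the median of the others has a mean absolute error of 0.9 kcal/mol; for 85% of the members it lies within two kcal/mol. This reaction's own estimate, made without it, is 29.3 kcal/mol. The barrier that the calculation finds for this reaction is 29.8 kcal/mol. Against the card's middle eight tenths this barrier lies inside the span. By 0.5 kcal/mol the estimate is too low: a miss smaller than the card's mean error, 0.9 kcal/mol. At the saddle point, for Si3-O6 eight of ten of the card's reactions have 1.81 Å to 1.89 Å, the card estimates 1.84 Å, and the calculation gives 1.89 Å; for Si3-C5 eight of ten of the card's reactions have 2.04 Å to 2.09 Å, the card estimates 2.06 Å, and the calculation gives 2.05 Å.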